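What sits on the atoms that react? The step as drawn is `C=CC[N+:2](=[CH2:7])[O-:6].CO/[CH:8]=[CH:1]/C#N>>C=CC[N:2]1[CH2:7][C@H:1](C#N)[C@@H:8](OC)[O:6]1`. On the left, N2 carries an allyl group, a formal positive charge and O6, which has a formal negative charge; the double bond of N2 runs to C7, a methylene end. In the other molecule C8 and C1 share the double bond: C8 carries the methoxy group, C1 the cyano group. In the product C7 is joined to C1 and O6 to C8, so a ring of five atoms closes. C7-N2 drops to a single bond, and C1-C8 drops to a single bond.

As drawn, from left to right, this step is a 1,3-dipolar cycloaddition of a nitrone to an alkene.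

The saddle point is exo, with the cyano group as reference, and its reacting atoms form a ring of five atoms. That saddle point and the minima on both sides were optimised at B3LYP-D3(BJ)/def2-SVP; every other level here is a single point on those geometries. How high is the barrier at the geometry's own level? And what number does each other level give?

The setting, unless another is named: electronic energy, B3LYP-D3(BJ)/def2-SVP, the gas phase, with a barrier measured from the separated molecules. The calculation arrives at a 3.9 kcal/mol barrier above the separated molecules, in electronic energy at B3LYP-D3(BJ)/def2-SVP in the gas phase. What lies between the two sides of the reaction? Between them stands a -30.6 kcal/mol reaction energy between the separate, relaxed molecules of the two sides, in electronic energy at B3LYP-D3(BJ)/def2-SVP in the gas phase.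

Is the dispersion term part of that barrier? Leaving it out, one meets an 11.6 kcal/mol barrier above the separated molecules, in electronic energy at B3LYP/def2-SVP//B3LYP-D3(BJ)/def2-SVP in the gas phase. At B3LYP-D3(BJ)/def2-SVP, in electronic energy, the D3(BJ) dispersion term lowers the barrier, counted from the separated molecules, by 7.7 kcal/mol. The counterpart for the two sides is a -23.3 kcal/mol reaction energy between the separate, relaxed molecules of the two sides, in electronic energy at B3LYP/def2-SVP//B3LYP-D3(BJ)/def2-SVP in the gas phase.

And the basis set? Keeping the dispersion term and turning to the second basis set, one meets a 9.2 kcal/mol barrier above the separated molecules, in electronic energy at B3LYP-D3(BJ)/def2-TZVP//B3LYP-D3(BJ)/def2-SVP in the gas phase. With B3LYP-D3(BJ)/def2-SVP as the reference, B3LYP-D3(BJ)/def2-TZVP//B3LYP-D3(BJ)/def2-SVP gives a barrier, counted from the separated molecules, that is 5.3 kcal/mol higher, in electronic energy in the gas phase. Beside that barrier stands a -23.6 kcal/mol reaction energy between the separate, relaxed molecules of the two sides, in electronic energy at B3LYP-D3(BJ)/def2-TZVP//B3LYP-D3(BJ)/def2-SVP in the gas phase.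

Two levels under another name remain to be asked about. The first of them brings a 2.5 kcal/mol barrier above the separated molecules, in electronic energy at PBE0-D3(BJ)/def2-SVP//B3LYP-D3(BJ)/def2-SVP in the gas phase. With B3LYP-D3(BJ)/def2-SVP as the reference, PBE0-D3(BJ)/def2-SVP//B3LYP-D3(BJ)/def2-SVP gives a barrier, counted from the separated molecules, that is 1.4 kcal/mol lower, in electronic energy in the gas phase. Beside it stands a -37.8 kcal/mol reaction energy between the separate, relaxed molecules of the two sides, in electronic energy at PBE0-D3(BJ)/def2-SVP//B3LYP-D3(BJ)/def2-SVP in the gas phase.

What does the second basis set bring under that name? The answer is a 7.1 kcal/mol barrier above the separated molecules, in electronic energy at PBE0-D3(BJ)/def2-TZVP//B3LYP-D3(BJ)/def2-SVP in the gas phase. With B3LYP-D3(BJ)/def2-SVP as the reference, PBE0-D3(BJ)/def2-TZVP//B3LYP-D3(BJ)/def2-SVP gives a barrier, counted from the separated molecules, that is 3.2 kcal/mol higher, in electronic energy in the gas phase. The remaining number to ask for is a -32.7 kcal/mol reaction energy between the separate, relaxed molecules of the two sides, in electronic energy at PBE0-D3(BJ)/def2-TZVP//B3LYP-D3(BJ)/def2-SVP in the gas phase.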